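`C[Si](C)(C)O/[CH:4]=[CH:5]/[CH2:1][N:9]=[N+:7]=[N-:3]`

In both reactions the chain is the same: C1 carries the azide through N9, C5 sits in the middle, and a double bond joins C5 to C4. The trimethylsiloxy member runs as `C[Si](C)(C)O/[CH:4]=[CH:5]/[CH2:1][N:9]=[N+:7]=[N-:3]>>C[Si](C)(C)O[C@@H:4]([CH:5]=[CH2:1])[N:3]=[N+:7]=[N-:9]`, and the tert-butyl member runs as `CC(C)(C)/[CH:4]=[CH:5]/[CH2:1][N:9]=[N+:7]=[N-:3]>>CC(C)(C)[C@@H:4]([CH:5]=[CH2:1])[N:3]=[N+:7]=[N-:9]`. Reading the drawing as a chemist does, N3 at the far end of the azide forms a new bond to C4, N9-C1 breaks, C1-C5 rises to a double bond and C5-C4 drops to a single bond. The azide ends up at the other end of the chain.

Only the group on C4 differs. In one member an oxygen of the trimethylsiloxy group is bonded there, in the other the central carbon of the tert-butyl group. C4 gains a bond in the reaction, and the swapped group sits directly on it. That leaves two practical questions. How high is the barrier in each member? What does the transition state look like at C4 and at C1?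

A note on the numbers comes before any energy: unless something else is named, an energy here is an electronic energy at ωB97M-V/def2-TZVP on geometries from B3LYP-D3(BJ)/def2-SVP in the gas phase, and a barrier is counted from the reactant at its lowest located minimum. Now the swap itself. In the calculation, going from the tert-butyl member to the trimethylsiloxy member lowers the barrier in electronic energy above the reactant at its lowest located minimum at ωB97M-V/def2-TZVP//B3LYP-D3(BJ)/def2-SVP in the gas phase by 1.5 kcal/mol, from 26.3 kcal/mol to 24.8 kcal/mol.

Lengths and charges are next, and one definition goes with them: by bond order is meant the Wiberg bond order in the IAO basis, by charge the IAO charge, at B3LYP-D3(BJ)/def2-SVP. The swapped group sits on C4. The bond to look at now is N3-C4. N3-C4 at the transition state of the tert-butyl member, 2.14 Å, is shorter than that bond at the transition state of the trimethylsiloxy member, 2.21 Å. At the other end of the chain, the bond to look at is N9-C1. N9-C1 at the transition state of the tert-butyl member, 2.13 Å, is shorter than that bond at the transition state of the trimethylsiloxy member, 2.28 Å.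

Which of its two bonds has come further in each member? For the tert-butyl member on its own, N3-C4 at the transition state of the tert-butyl member, 2.14 Å, and N9-C1, 2.13 Å, are about the same, and at the transition state of the tert-butyl member, N9-C1 is further along than N3-C4. For the trimethylsiloxy member on its own, N3-C4 at the transition state of the trimethylsiloxy member, 2.21 Å, is shorter than N9-C1, 2.28 Å, and N9-C1 is further along than N3-C4 at the transition state of the trimethylsiloxy member. Along the path, the transition state is central in both members.

Charge is the next thing to check, starting at the carbon that carries the group. At C4, the charge on C4 at the transition state of the tert-butyl member, -0.02 e, is more negative than that at the transition state of the trimethylsiloxy member, 0.19 e. Then come the two end nitrogens of the azide, N3 and N9. The charge on N3 at the transition state of the trimethylsiloxy member, -0.37 e, is more negative than that at the transition state of the tert-butyl member, -0.32 e, and the charge on N9 at the transition state of the tert-butyl member, -0.30 e, is more positive than that at the transition state of the trimethylsiloxy member, -0.33 e. At C1, the charge on C1 at the transition state of the tert-butyl member, -0.18 e, and that at the transition state of the trimethylsiloxy member, -0.19 e, are about the same.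

And the two ends of the step? The reaction energy in electronic energy between the separate, relaxed molecules of the two sides at ωB97M-V/def2-TZVP//B3LYP-D3(BJ)/def2-SVP in the gas phase for the tert-butyl member, -0.3 kcal/mol, and that for the trimethylsiloxy member, -0.2 kcal/mol, are about the same.

Which distance at the transition state goes with the barrier in this pair?

In this pair the lower barrier in electronic energy above the reactant at its lowest located minimum at ωB97M-V/def2-TZVP//B3LYP-D3(BJ)/def2-SVP in the gas phase goes with the longer N9-C1 distance at the transition state.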